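`Fc1ccc([C:4]#[N+:9][O-:8])cc1.C[C:3](C)=[CH2:5]`

Look at the two alkenes as drawn, and start with what sits on the reacting carbons. Each alkene has a methylene end, C5, and a substituted end, C3. C3 carries one methyl group in both. What sits beside it? In one member you find a second methyl group, `[CH2:5]=[C:3](C)C`, and in the other a trifluoromethyl group, `[CH2:5]=[C:3](C)C(F)(F)F`. The other partner is the same in both, `[O-:8][N+:9]#[C:4]c1ccc(F)cc1`, and it adds through C4 and O8. C4-C3 forms and O8-C5 forms, and the new ring holds five atoms. The change therefore stands directly on an atom that gains a bond.

What would you expect from the structures alone? Here is a blind forecast, made before any energy was known. The forecaster reasoned that the methyl alkene would pair its filled orbital with the empty orbital of the other partner. It reasoned that this pairing would work against C4 bonding to C3. The forecaster expected the trifluoromethyl group to pull electron density out of the double bond. It reasoned that the other partner's filled orbital would then meet the alkene's empty orbital across O8 and C5. The forecaster judged that this electronic gain would outweigh the extra cost at the forming C4-C3 bond. The forecaster concluded that the trifluoromethyl member would have the lower barrier, and it judged the size of the gap too.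

Unless something else is named, an energy here is an electronic energy at ωB97M-V/def2-TZVP on geometries from B3LYP-D3(BJ)/def2-SVP in the gas phase, and a barrier is counted from the separated molecules. On the order of the two members, the blind forecast that the trifluoromethyl member would have the lower barrier holds: the barrier in electronic energy above the separated molecules at ωB97M-V/def2-TZVP//B3LYP-D3(BJ)/def2-SVP in the gas phase for the trifluoromethyl member, 14.4 kcal/mol, is lower than that for the methyl member, 17.2 kcal/mol. The blind forecast of 2.5 kcal/mol for the gap by which the trifluoromethyl member would lie below the other, both barriers taken in electronic energy above the separated molecules at ωB97M-V/def2-TZVP//B3LYP-D3(BJ)/def2-SVP in the gas phase, came out 0.3 kcal/mol too small, which counts as a hit. Read from one member to the other in the calculation, the barrier in electronic energy above the separated molecules at ωB97M-V/def2-TZVP//B3LYP-D3(BJ)/def2-SVP in the gas phase of the trifluoromethyl member lies 2.8 kcal/mol below that of the methyl member. You can also look at the geometry's own level, where the barrier in electronic energy above the separated molecules at B3LYP-D3(BJ)/def2-SVP in the gas phase for the methyl member, 13.2 kcal/mol, is higher than that for the trifluoromethyl member, 10.0 kcal/mol.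

Now go to the transition state of each member. Bond orders are Wiberg bond orders in the IAO basis, at B3LYP-D3(BJ)/def2-SVP. Begin at the carbon you changed, with C4-C3 as the bond to ask about. The optimised structures give this contrast: C4-C3 at the transition state of the trifluoromethyl member, 2.27 Å, is longer than that bond at the transition state of the methyl member, 2.23 Å. Then comes O8-C5, out at the methylene end. O8-C5 at the transition state of the trifluoromethyl member, 2.15 Å, is shorter than that bond at the transition state of the methyl member, 2.22 Å.

How far has each member come along its path? The transition state is early in both members, and the two members are about the same in the share of its change in bond order that C4-C3 has made and the share of its change in bond order that O8-C5 has made, all at the transition state. You can also ask about the balance inside one member. O8-C5 and C4-C3 are about equally far along at the transition state of the trifluoromethyl member.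

Where does the step end? On the product side, the reaction energy in electronic energy between the separate, relaxed molecules of the two sides at ωB97M-V/def2-TZVP//B3LYP-D3(BJ)/def2-SVP in the gas phase for the methyl member, -46.0 kcal/mol, and that for the trifluoromethyl member, -45.4 kcal/mol, are about the same.

Does the O8-C5 distance at the transition state go along with the barrier in this pair?

In this pair the lower barrier in electronic energy above the separated molecules at ωB97M-V/def2-TZVP//B3LYP-D3(BJ)/def2-SVP in the gas phase goes with the shorter O8-C5 distance at the transition state.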